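`C=[C:1](/[N:9]=[C:7](\N)O)[OH:3]`

A: Start with the ring in which the bonds change: C1, O3, C7 and N9, four atoms, closed as a ring at the saddle point.
B: Show me where they stand in the reactant.
A: In `C=[C:1](/[N:9]=[C:7](\N)O)[OH:3]` C1 carries the hydroxyl oxygen O3 and a terminal methylene group, and it is bonded to N9. N9 is doubly bonded to C7, which holds an amino group and a hydroxyl group of its own.
B: And in the product?
A: `C=[C:1]=[N:9][C:7](N)(O)[OH:3]`. The hydroxyl group has moved across as a unit. C7-O3 forms, C1-O3 breaks. C7-N9 drops to a single bond, and C1-N9 rises to a double bond.
B: So C7 ends with four single bonds, two of them to hydroxyl groups, and C1 ends with double bonds on both sides.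
A: Yes, to the methylene carbon and to N9. Nothing else in the molecule changes its bonding.
B: Then the questions. How high is the climb to that four-membered ring? What does the product end cost? And how does the number move when the level is changed while the structures are kept?
A: The convention comes before any number: the level is B3LYP-D3(BJ)/def2-SVP in the gas phase and the energies are given in electronic energy, unless something else is named; a barrier is counted from the minimum at the reactant end of the path.
B: Go on, the barrier.
A: The calculation gives a barrier of 65.1 kcal/mol in electronic energy above the minimum at the reactant end of the path at B3LYP-D3(BJ)/def2-SVP in the gas phase.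
B: And the other end of the path?
A: There the calculation gives a reaction energy of 28.6 kcal/mol in electronic energy between the minima at the two ends of the path at B3LYP-D3(BJ)/def2-SVP in the gas phase.
B: Now take the dispersion term away.
A: For the climb the calculation then gives a barrier of 65.4 kcal/mol in electronic energy above the minimum at the reactant end of the path at B3LYP/def2-SVP//B3LYP-D3(BJ)/def2-SVP in the gas phase.
B: What is the shift?
A: As the calculation has it, at B3LYP-D3(BJ)/def2-SVP, in electronic energy, the D3(BJ) dispersion term moves the barrier, counted from the minimum at the reactant end of the path, by 0.3 kcal/mol, which counts as about the same.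
B: The reaction energy without the term?
A: The calculation gives a reaction energy of 28.4 kcal/mol in electronic energy between the minima at the two ends of the path at B3LYP/def2-SVP//B3LYP-D3(BJ)/def2-SVP in the gas phase.
B: Next the third level, as a single point on the same structures.
A: There the calculation gives a barrier of 66.8 kcal/mol in electronic energy above the minimum at the reactant end of the path at M06-2X/def2-TZVP//B3LYP-D3(BJ)/def2-SVP in the gas phase.
B: Against the geometry's own level?
A: By the calculation, set against B3LYP-D3(BJ)/def2-SVP, M06-2X/def2-TZVP//B3LYP-D3(BJ)/def2-SVP raises the barrier, counted from the minimum at the reactant end of the path, by 1.7 kcal/mol, both in electronic energy in the gas phase.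
B: And its reaction energy?
A: The calculation gives a reaction energy of 24.4 kcal/mol in electronic energy between the minima at the two ends of the path at M06-2X/def2-TZVP//B3LYP-D3(BJ)/def2-SVP in the gas phase.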